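`C[C:3](C)=[NH:6].C1[C:9](=[NH:2])[CH2:8]1`

Two bonds have to be made, C3-C8 and N6-H2. Two have to be given up: C8-C9 breaks and N2-H2 breaks. The partners are the imine `C[C:3](C)=[NH:6]` and the small cyclic imine `C1[C:9](=[NH:2])[CH2:8]1`, and what leaves the step is the open chain `C[C:3](C)([NH2:6])[CH2:8]C[C:9]#[N:2]`.

What do the drawn structures say about the remaining two bonds? C9 is doubly bonded to N2 in the reactant and is the carbon of a cyano group in the product; C3 is doubly bonded to N6 in the reactant and bears an amino group in the product. The three-membered carbon ring of `[NH:2]=[C:9]1C[CH2:8]1` is opened, and its methylene carbon C8 ends up attached to C3.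

How are these atoms arranged when everything changes in the same step? At the saddle point the reacting atoms C3, N6, H2, N2, C9 and C8 form a ring of six atoms. H2 passes from one nitrogen to the other on one side of it, while C8 passes from C9 to C3 on the other side.

How high is the climb, and how much does the answer depend on the level chosen? A convention is needed for that: the level is B3LYP-D3(BJ)/def2-SVP in the gas phase and the energies are given in electronic energy, unless something else is named; a barrier is counted from the separated molecules. The saddle point and the minima on both sides were optimised there, and every other level is a single point on those structures.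

What does the dispersion term contribute? According to the calculation, at B3LYP-D3(BJ)/def2-SVP, in electronic energy, the D3(BJ) dispersion term lowers the barrier, counted from the separated molecules, by 6.7 kcal/mol.

What does the step to a different level with the triple-zeta basis do? Here in electronic energy in the gas phase, the change from B3LYP-D3(BJ)/def2-SVP to M06-2X/def2-TZVP//B3LYP-D3(BJ)/def2-SVP raises the barrier, counted from the separated molecules, by 7.0 kcal/mol.

And the third alternative? For that one, in electronic energy in the gas phase, the change from B3LYP-D3(BJ)/def2-SVP to ωB97M-V/def2-TZVP//B3LYP-D3(BJ)/def2-SVP raises the barrier, counted from the separated molecules, by 8.3 kcal/mol.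

Which barriers stand behind these shifts? Computed for this one saddle point, the barrier in electronic energy above the separated molecules in the gas phase, always with the saddle point and the minima on both sides as optimised at B3LYP-D3(BJ)/def2-SVP, comes to 23.8 kcal/mol at B3LYP-D3(BJ)/def2-SVP, 30.5 kcal/mol at B3LYP/def2-SVP, 30.8 kcal/mol at M06-2X/def2-TZVP and 32.0 kcal/mol at ωB97M-V/def2-TZVP.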